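Here is our molecule on the board: `Fc1cc(F)[c:5](-[c:9]2[c:2](Cl)nc(-n3cccn3)[c:10](=[O:8])[n:6]2-[c:7]2[cH:4]ccc[c:12]2[Cl:11])[c:3](F)c1`. We begin at the trifluorophenyl ring, whose carbon C5 is bonded to C9 of the central pyrazinone ring. From C9 we step to C2, which carries a chlorine, then past the ring nitrogen to the carbon that holds a pyrazole ring. One step on, we reach C10 and then N6. The bond N6-C7 leads out to a chlorophenyl ring, and this is the bond that turns. The motion is a rotation around the bond that joins two aromatic rings, through the flat form. Around N6-C7, C12 bears a chlorine, C4 bears a hydrogen, C9 bears an aryl ring and C10 bears a carbonyl oxygen. We take our numbers from one source. Geometries and energies stem from a neural network potential, OrbMol v2.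

A forecaster looked at this drawing and reasoned from the ortho groups alone. The forecaster judged that both ortho positions of the aryl ring pressed on the neighbours of N6, and placed the rings almost perpendicular at the start, with a small tilt. In the passage, the forecaster saw the chlorine on C12 sliding past O8 while H4 slid past C9 and C5, and took this as the easier route, as the chlorine avoided the large aryl group. That contact still looked costly to the forecaster, for chlorine and oxygen were both electron-rich and their meeting added electrostatic repulsion to the steric kind. The forecaster also pictured H4 pressed against the trifluorophenyl ring, which the chlorine on C2 held in place, leaving it room only to bend outward a little. Splayed angles at N6 and C7, puckered rings and a bent bond were thought to give some relief, and lost conjugation was thought to count for little. The forecaster therefore settled on a substantial barrier, one belonging to a slowly interconverting atropisomer.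

Now we set the forecast beside the calculation. The potential was built to copy ωB97M-V in def2-TZVPD. We begin with the angle between the rings, the first thing the forecaster pictured. At the saddle point the angle between the two ring planes comes to 6°; it is about 80° in the first minimum and about 80° in the second minimum. For the twist at the start the forecast was 84°, about 4° too wide. Next we sketch the passage itself. At the transition state C9 faces C4 and C10 faces C12. At the transition state the torsion C9-N6-C7-C12 comes to 172°. Now we mark the contacts. Where C9 passes C4, C5···H4 closes to 2.37 Å at the saddle point. Where C10 passes C12, O8···Cl11 closes to 2.79 Å at the saddle point. At the saddle point N6-C7 stands at 1.42 Å; it is 1.44 Å in the first minimum and 1.43 Å in the second minimum. The group joined through C9-C5 turns as well. Then we turn to the energy. The scale is gas-phase electronic energy, from the starting minimum. The calculation returns a barrier of 26.6 kcal/mol. The path was followed from a single starting conformer. The forecast of 25.0 kcal/mol for the barrier was 1.6 kcal/mol too low. Last we compare the ends of the path: the end minus the start is 0.5 kcal/mol, too little to call one the lower. Only this passage was computed, not the one that brings C9 past C12.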